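`[H]/N=[C:3](\C)[C@H:5](C)[CH2:9][O:6]C`

The bonds at stake are C3-O6, C5-C3, C9-O6 and C5-C9, in the reaction drawn as `[H]/N=[C:3](\C)[C@H:5](C)[CH2:9][O:6]C>>C[CH:5]=[CH2:9].[H]/N=[C:3](\C)[O:6]C`. A carbon-oxygen bond forms, a carbon-carbon bond breaks, a carbon-oxygen bond breaks and a carbon-carbon single bond becomes a double bond: this pattern the step shares with the other members of its class, steps that start from one molecule, all from two public data sets, all recomputed alike. The sorting looks at the changing bonds and at which of them share an atom, at nothing beyond in the molecule; the members hold up to 10 non-hydrogen atoms. The reactant is an open-chain imine with a methyl ether at the other end of its chain. C3 is the imine carbon: it is doubly bonded to a nitrogen that carries one hydrogen, and it bears a methyl group and C5. C5 is a stereocentre, with a methyl group, one hydrogen, C3 and the methylene carbon C9 on it. C9 is bonded to the ether oxygen O6, and O6 carries a methyl group. C3-O6 forms, as a new bond between the imine carbon and the ether oxygen. C5-C3 breaks and C9-O6 breaks in the same step, and C5-C9 rises to a double bond. At the saddle point the reacting atoms C3, C5, C9 and O6 form a ring of four atoms. The one molecule gives two: propene, in which C5 bears the methyl group and a hydrogen and C9 is a methylene end, and methyl acetimidate, in which C3 now bears O6 in place of C5. Counted from the minimum at the reactant end of the path: electronic energies, gas phase, geometries from B3LYP-D3(BJ)/def2-SVP throughout. Between M06-2X/def2-TZVP and ωB97M-V/def2-TZVP this step's barrier moves by -2.0 kcal/mol: from 79.3 kcal/mol to 77.3 kcal/mol. The class's own record, 343 steps computed alike: a median move of -2.2 kcal/mol, eight of ten from -3.1 kcal/mol to -0.5 kcal/mol: this step lies inside that span. An estimate for a next step of the class computed alike: its barrier at M06-2X/def2-TZVP and the class's median on top, 1.7 kcal/mol either way, for the barrier at ωB97M-V/def2-TZVP; eight of ten or more of the counted steps bear that out. Taken as it is, this step's barrier at M06-2X/def2-TZVP misses the one at ωB97M-V/def2-TZVP by 2.0 kcal/mol; the class's median added gives a sum of 77.1 kcal/mol, 0.2 kcal/mol away: within the allowance. This step is one of the 343 steps counted.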